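What has to be known first is the ring of atoms in which the bonds change, and the reaction as drawn is where to look for it: `CC(=O)O/[CH:3]=[CH:9]\[CH:2]=[CH2:4].CN(C)C(=O)[C:5]#[CH:1]>>CC(=O)O[C@@H:3]1[CH:9]=[CH:2][CH2:4][C:5](C(=O)N(C)C)=[CH:1]1`. At the saddle point the reacting atoms form a ring of six: C3, C9, C2, C4, C5 and C1.

What do the structures say about these atoms? In the open chain, C3 carries the ester oxygen and is double-bonded to C9; C9 is joined to C2, and C2 is double-bonded to the methylene end, C4. In the other molecule, C5 carries the dimethylamide group, C1 carries a hydrogen, and a triple bond joins the two. Two bonds form: C4-C5 and C3-C1. Between the drawn ends, C2-C9 rises to a double bond, C4-C2 drops to a single bond, and C9-C3 drops to a single bond. C5-C1 is drawn triple on the left and double on the right. The product holds a ring of six carbons. The step drawn here, read from left to right, is a Diels-Alder reaction with an alkyne as the dienophile. Turning an acyl group about its bond to the alkyne carbon can give more than one saddle point, and only one of them is given here, so its barrier is not shown to be the lowest; a check of eight reactions of amide, aldehyde, trifluoromethyl ketone and diester alkynes (b3lyp-d3bj with def2-svp, up to five starts each) found two to four, the two lowest about the same in height on six, close on two.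

Where does the geometry come from? The saddle point and the minima on both sides were optimised at B3LYP-D3(BJ)/def2-SVP, and each other level here is a single point on those geometries. How high is the barrier, then, and what does each other level do to the number? Which way does each shift go, and how large is it? One convention comes first: what follows is electronic energy at B3LYP-D3(BJ)/def2-SVP in the gas phase, with each barrier counted from the separated molecules, wherever nothing else is named.

Two of the other levels share a basis set, and they open the account. In electronic energy in the gas phase, the change from B3LYP-D3(BJ)/def2-SVP to B3LYP/6-31G(d)//B3LYP-D3(BJ)/def2-SVP raises the barrier, counted from the separated molecules, by 11.2 kcal/mol. For the second of them, in electronic energy in the gas phase, the change from B3LYP-D3(BJ)/def2-SVP to M06-2X/6-31G(d)//B3LYP-D3(BJ)/def2-SVP raises the barrier, counted from the separated molecules, by 3.1 kcal/mol. Three levels remain, and these share another basis set. Does that give them one common shift? Each has to be asked on its own. Taking them in turn, in electronic energy in the gas phase, the change from B3LYP-D3(BJ)/def2-SVP to PBE0-D3(BJ)/def2-TZVP//B3LYP-D3(BJ)/def2-SVP raises the barrier, counted from the separated molecules, by 2.0 kcal/mol. Next, in electronic energy in the gas phase, the change from B3LYP-D3(BJ)/def2-SVP to ωB97M-V/def2-TZVP//B3LYP-D3(BJ)/def2-SVP raises the barrier, counted from the separated molecules, by 6.6 kcal/mol. And for the third, in electronic energy in the gas phase, the change from B3LYP-D3(BJ)/def2-SVP to ωB97X-D/def2-TZVP//B3LYP-D3(BJ)/def2-SVP raises the barrier, counted from the separated molecules, by 8.7 kcal/mol.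

A shift is a difference, and a sceptic wants the heights themselves. What are they? On the geometries optimised at B3LYP-D3(BJ)/def2-SVP, the saddle point's and those of the minima on both sides, the barrier in electronic energy above the separated molecules in the gas phase comes to 14.5 kcal/mol at B3LYP-D3(BJ)/def2-SVP, 25.7 kcal/mol at B3LYP/6-31G(d), 17.6 kcal/mol at M06-2X/6-31G(d), 16.5 kcal/mol at PBE0-D3(BJ)/def2-TZVP, 21.1 kcal/mol at ωB97M-V/def2-TZVP and 23.2 kcal/mol at ωB97X-D/def2-TZVP.

Now the other end of the path. What lies between the separate molecules and the product? The step carries a reaction energy of -64.8 kcal/mol at B3LYP-D3(BJ)/def2-SVP in the gas phase, in electronic energy, between the separate, relaxed molecules of the two sides. The single points open with a reaction energy of -57.3 kcal/mol at B3LYP/6-31G(d)//B3LYP-D3(BJ)/def2-SVP in the gas phase, in electronic energy, between the separate, relaxed molecules of the two sides. Next comes a reaction energy of -67.5 kcal/mol at M06-2X/6-31G(d)//B3LYP-D3(BJ)/def2-SVP in the gas phase, in electronic energy, between the separate, relaxed molecules of the two sides. The remaining levels bring a reaction energy of -68.5 kcal/mol at PBE0-D3(BJ)/def2-TZVP//B3LYP-D3(BJ)/def2-SVP in the gas phase, in electronic energy, between the separate, relaxed molecules of the two sides, then a reaction energy of -64.6 kcal/mol at ωB97M-V/def2-TZVP//B3LYP-D3(BJ)/def2-SVP in the gas phase, in electronic energy, between the separate, relaxed molecules of the two sides, and finally a reaction energy of -64.0 kcal/mol at ωB97X-D/def2-TZVP//B3LYP-D3(BJ)/def2-SVP in the gas phase, in electronic energy, between the separate, relaxed molecules of the two sides.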